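Before you do anything else, look at what sits on the reacting atoms. Here is the step as drawn: `O=c1o[cH:8][cH:4][cH:7][cH:2]1.CC(=O)/[CH:6]=[CH:5]/N(C)C>>CC(=O)[C@@H:6]1[C@H:2]2C(=O)O[C@H:8]([CH:4]=[CH:7]2)[C@H:5]1N(C)C`. In the ring, C8 is bonded to the ring oxygen, and C2 is bonded to the carbon of the ring carbonyl. In the open partner, C5 carries the dimethylamino group and C6 carries the acetyl group. What has to change? Two bonds form, C2-C6 and C8-C5. C6-C5 drops to a single bond, and C7-C4 rises to a double bond. The step drawn here, read from left to right, is a Diels-Alder reaction of a 2-pyrone with an alkene.

What would you expect from these structures alone? The forecaster mistakenly reasoned that the dimethylamino group would turn C5 into a nucleophilic end, when in fact the nucleophilic end is the far carbon, C6. It thought C8 the most electrophilic site of the ring. On that mistaken view of C5, such a push-pull pairing should lower the barrier. Yet the pyrone would have to give up its partial delocalisation and fold, and that should cost something. Now the reaction energy. The forecaster reasoned that turning two pi bonds into two sigma bonds would release energy. It expected the lost delocalisation of the ring, the new bicyclic bridge and the lost conjugation of the open partner to take some of that back.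

Which energies are we talking about? The level is ωB97M-V/def2-TZVP//B3LYP-D3(BJ)/def2-SVP in the gas phase and the energies are given in electronic energy, unless something else is named; a barrier is counted from the separated molecules. So how high is the climb? The calculation gives a barrier of 25.0 kcal/mol in electronic energy above the separated molecules at ωB97M-V/def2-TZVP//B3LYP-D3(BJ)/def2-SVP in the gas phase. The blind forecast of 17.0 kcal/mol for the barrier in electronic energy above the separated molecules at ωB97M-V/def2-TZVP//B3LYP-D3(BJ)/def2-SVP in the gas phase came out 8.0 kcal/mol too low.

Now ask where the count starts. Choose the other starting point, and the same saddle point has a barrier of 34.8 kcal/mol in electronic energy above the complex of the two partners at ωB97M-V/def2-TZVP//B3LYP-D3(BJ)/def2-SVP in the gas phase. How far apart do the two zeros lie on the level of the geometries? Counted from the complex of the two partners the barrier in electronic energy at B3LYP-D3(BJ)/def2-SVP in the gas phase is 12.7 kcal/mol higher than counted from the separated molecules. Keep basis-set superposition in mind: with a double-zeta basis, partners that sit close use each other's basis functions, so the complex and the saddle point both come out a few kcal/mol too low relative to the separated molecules.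

Next, keep the geometries you have and change only the level. On the geometries optimised at B3LYP-D3(BJ)/def2-SVP, the saddle point's and those of the minima on both sides, the barrier in electronic energy above the separated molecules in the gas phase comes to 21.5 kcal/mol at B3LYP-D3(BJ)/def2-SVP, 21.2 kcal/mol at B3LYP-D3(BJ)/6-31G(d), 25.7 kcal/mol at ωB97X-D/6-311+G(d,p), 28.4 kcal/mol at ωB97X-D/def2-TZVP and 25.0 kcal/mol at ωB97M-V/def2-TZVP. Now set each new level beside the one that gave you the geometries. Going from B3LYP-D3(BJ)/def2-SVP to B3LYP-D3(BJ)/6-31G(d)//B3LYP-D3(BJ)/def2-SVP, in electronic energy in the gas phase, moves the barrier, counted from the separated molecules, by 0.3 kcal/mol, which counts as about the same. In the same way, going from B3LYP-D3(BJ)/def2-SVP to ωB97X-D/6-311+G(d,p)//B3LYP-D3(BJ)/def2-SVP, in electronic energy in the gas phase, raises the barrier, counted from the separated molecules, by 4.2 kcal/mol. Going from B3LYP-D3(BJ)/def2-SVP to ωB97X-D/def2-TZVP//B3LYP-D3(BJ)/def2-SVP, in electronic energy in the gas phase, raises the barrier, counted from the separated molecules, by 6.9 kcal/mol.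

Where does the step lead you? The step has a reaction energy in electronic energy between the separate, relaxed molecules of the two sides at ωB97M-V/def2-TZVP//B3LYP-D3(BJ)/def2-SVP in the gas phase that comes to -18.2 kcal/mol. The blind forecast of -18.0 kcal/mol for the reaction energy in electronic energy between the separate, relaxed molecules of the two sides at ωB97M-V/def2-TZVP//B3LYP-D3(BJ)/def2-SVP in the gas phase came out 0.2 kcal/mol too high, which counts as a hit. The same step has a reaction energy in electronic energy between the minima at the two ends of the path at ωB97M-V/def2-TZVP//B3LYP-D3(BJ)/def2-SVP in the gas phase that comes to -6.8 kcal/mol. It also has a reaction energy in electronic energy between the minima at the two ends of the path at B3LYP-D3(BJ)/def2-SVP in the gas phase that comes to 3.4 kcal/mol.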